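Look with me at the ring carbons of `C[Si:4](C)(C)[C@@H:2]1[CH:5]=[CH:3][C:6](C(=O)C(F)(F)F)=[CH:8]1`. C2 carries a trimethylsilyl group and one hydrogen, and it is the one ring carbon with four single bonds. Its ring neighbours are C5 and C8, each with one hydrogen. C6, joined to C8 and to C3, carries a trifluoroacetyl group, and C3 bears one hydrogen. The ring has five atoms, and its two double bonds as drawn are C5-C3 and C6-C8. Now the whole step: `C[Si:4](C)(C)[C@@H:2]1[CH:5]=[CH:3][C:6](C(=O)C(F)(F)F)=[CH:8]1>>C[Si:4](C)(C)[C@H:5]1[CH:2]=[CH:8][C:6](C(=O)C(F)(F)F)=[CH:3]1`. The step drawn here, read from left to right, is a [1,5]-sigmatropic shift of a silyl group around a cyclopentadiene ring.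

What do you need to track? Start with silicon. Si4 is bonded to C2 and to three methyl groups, and those three methyl groups stay on it from left to right. Which ring atom takes up Si4? It is C5, a direct ring neighbour of C2, so Si4-C5 is the new bond and Si4-C2 breaks. That makes one bond formed and one broken, both at the same silicon atom. And what becomes of the double bonds of the ring? C5-C3 drops to a single bond, and C6-C8 drops to a single bond. C2-C8 rises to a double bond, and C3-C6 rises to a double bond. The trifluoroacetyl group stays on C6. In the product, C5 bears the trimethylsilyl group and one hydrogen, and C2 now bears one hydrogen and no silicon.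

Barriers from the reactant at its lowest located minimum, in electronic energy, in the gas phase, on geometries optimised at B3LYP-D3(BJ)/def2-SVP. The barrier of this step: 14.0 kcal/mol at B3LYP-D3(BJ)/def2-SVP; 12.4 kcal/mol at ωB97M-V/def2-TZVP; the move, -1.6 kcal/mol. In its class, 212 steps computed alike, the same change comes to -1.7 kcal/mol in the median and to between -2.6 kcal/mol and -1.3 kcal/mol in eight of ten: this step lies inside that span. In eight of ten or more of these steps the class's median, added to the barrier at B3LYP-D3(BJ)/def2-SVP, gave the barrier at ωB97M-V/def2-TZVP to within 0.9 kcal/mol: on a next step of the class computed alike allow for that much. For this step the sum is 12.3 kcal/mol and the barrier at ωB97M-V/def2-TZVP 12.4 kcal/mol: 0.1 kcal/mol apart, within the allowance.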